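At the reactant end of the path stands an open-chain molecule, and the step as drawn is `CC[N+:5](=[CH2:4])[C-:3](C#N)[C:6](CC(=O)OC)=[O:9]>>CC[N:5]1[CH2:4][O:9][C:6](CC(=O)OC)=[C:3]1C#N`. As drawn, from left to right, this step is a ring closure of an acyl azomethine ylide to a 4-oxazoline. In the reactant, N5 carries the ethyl group and a formal positive charge, and N5-C4 is drawn as a double bond to a methylene end. C3 carries a formal negative charge and the cyano group, and it is bonded to both N5 and C6. C6 is a carbonyl carbon: it holds O9 by a double bond and bears a methylene link to the methyl ester group. The sequence C4, N5, C3, C6, O9 is thus a chain of five atoms with C4 and O9 at its two ends. One new bond closes this chain: C4-O9 forms. The drawn product has a ring of five members, made of one nitrogen, one oxygen and three carbons, and it carries no formal charge. In the same drawing, C3-C6 rises to a double bond, N5-C4 drops to a single bond and C6-O9 drops to a single bond. The cyano group stays on C3, and the ester side chain stays on C6.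

For the numbers that come next, unless something else is named, barriers are counted from the minimum at the reactant end of the path and given in electronic energy, in the gas phase, at B3LYP-D3(BJ)/def2-SVP. Bond orders are Wiberg bond orders in the IAO basis and charges are IAO charges. The atoms to look at on the path are C4 and O9. 2% into the stretch of the path in which the bonds change, the electronic energy at B3LYP-D3(BJ)/def2-SVP in the gas phase stands at 5.2 kcal/mol above the minimum at the reactant end of the path; C4-O9 is 2.42 Å long (bond order 0.14). Where does the transition state lie? The transition state is reached at 53% of the stretch of the path in which the bonds change. How long is C4-O9 there? 53% into the stretch of the path in which the bonds change, the electronic energy at B3LYP-D3(BJ)/def2-SVP in the gas phase stands at 8.4 kcal/mol above the minimum at the reactant end of the path; C4-O9 is 1.97 Å long (bond order 0.41). How high is the barrier? The climb comes out as an 8.4 kcal/mol barrier in electronic energy above the minimum at the reactant end of the path at B3LYP-D3(BJ)/def2-SVP in the gas phase, with a 7.4 kcal/mol barrier in electronic energy above the minimum at the reactant end of the path at ωB97M-V/def2-TZVP//B3LYP-D3(BJ)/def2-SVP in the gas phase beside it. How far have the bond changes come at the transition state? Judged by how far the bond changes have come, the transition state is early. Along the path the bonds change in one stage. At which point of the stretch is C4-O9 half changed? C4-O9 is half changed at 61% of the stretch of the path in which the bonds change. Then the view returns to C4 and O9. 96% into the stretch of the path in which the bonds change, the electronic energy at B3LYP-D3(BJ)/def2-SVP in the gas phase stands at 0.7 kcal/mol above the minimum at the reactant end of the path; C4-O9 is 1.54 Å long (bond order 0.82). At 96% of that stretch the path is not yet at its end: the energy there lies 2.3 kcal/mol above the minimum at the product end of the path. The calculation gives a -1.6 kcal/mol reaction energy in electronic energy between the minima at the two ends of the path at B3LYP-D3(BJ)/def2-SVP in the gas phase.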